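`C[c:1]1[n:5][n:2][cH:10][n:9][n:6]1.C[Se][CH:8]=[CH2:4]>>C[Se][C@H:8]1[C@@:1]2(C)[N:5]=[N:2][C@H:10]([N:9]=[N:6]2)[CH2:4]1`

`C[c:1]1[n:5][n:2][cH:10][n:9][n:6]1.C1CC1[CH:8]=[CH2:4]>>C[C@@:1]12[N:5]=[N:2][C@@H:10]([N:9]=[N:6]1)[CH2:4][C@H:8]2C1CC1`

Each of the two reactions drawn here, read from left to right, is a Diels-Alder reaction of an azine with an alkene or allene.

The single change sits on C8 of the alkene: the methylseleno member has a methylseleno group there, bound through selenium, and the cyclopropyl member has a cyclopropyl ring, bound through one of its three carbons. The rest of the drawing is identical for the two.

The azine in both is a tetrazine, a six-membered ring of four nitrogens and two carbons. Going round it: C1, N5, N2, C10, N9, N6. C1 carries a methyl group and C10 a hydrogen. The alkene is C8-C4, with C4 a bare methylene end.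

Two bonds form in both reactions: C1-C8 and C10-C4. No bond is drawn as breaking. C8-C4 drops to a single bond. N5-N2 and N6-N9 each rise to a double bond. C1-N5, C1-N6, N2-C10 and N9-C10 each drop to a single bond.

So the changed group stands directly on an atom that gains a bond, and it ends up one atom away from the methyl-bearing C1.

Each product is a bicycle with C1 and C10 as bridgeheads, linked by three two-atom bridges: N5-N2, N6-N9 and C8-C4.

Each structure is the one optimised in the gas phase, with the solvent model added by a single-point calculation; two barriers that lie 1.0 kcal/mol or less apart count as too close to call; the zero of both barriers is the separated molecules; every barrier below is an electronic energy at B3LYP-D3(BJ)/def2-SVP.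

In the gas phase the barrier is 8.7 kcal/mol for the methylseleno member and 10.0 kcal/mol for the cyclopropyl member; the methylseleno member's is the lower by 1.3 kcal/mol.

For the methylseleno member the barrier in a conductor-like polarizable continuum model of toluene is 8.7 kcal/mol, for the cyclopropyl member it is 9.6 kcal/mol: the two lie 0.9 kcal/mol apart, too close to call.

The methylseleno member's barrier moves by 0.0 kcal/mol from the gas phase to the conductor-like model of toluene, the cyclopropyl member's by -0.4 kcal/mol; taken as the cyclopropyl member's barrier less the methylseleno member's, the gap is +1.3 kcal/mol in the gas phase and +0.9 kcal/mol in the conductor-like model of toluene, a move of 0.4 kcal/mol.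

Taking the counted pairs of the class together, 319 pairs of 277 reactions, a gap moves by 0.3 kcal/mol in the median where a barrier moves by 0.5 kcal/mol (sizes alone), and by 0.8 kcal/mol or less in eight pairs of ten; of the 193 pairs whose gap is called in the gas phase, the order in the conductor-like model of toluene is the same in 166, the reverse in none and too close to call in 27; the class's count takes in this pair too.

Turning to a further pair of the class, what the gap is in the gas phase serves as the estimate in the conductor-like model of toluene, and eight of ten stay within 0.8 kcal/mol of that; the barriers themselves move somewhat further: 0.5 kcal/mol in the median against 0.3 kcal/mol, less than twice as far; none of these numbers says how accurate the continuum model is.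

The gap of this pair moves by 0.4 kcal/mol, which lies within the 0.8 kcal/mol that covers eight cases of ten; the order of the two is called in the gas phase and too close to call in the conductor-like model of toluene.

How often such an estimate holds was counted on some computed cases of the class; for further cases it may hold less often.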